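`N#Cc1cccc([C@:9]2(c3ccccc3)[CH2:8][C:5](=O)[O:2]2)c1>>N#Cc1cccc([C:9](c2ccccc2)=[CH2:8])c1.O=[C:5]=[O:2]`

`O=[C:5]1[CH2:8][C@@:9](c2ccccc2)(c2ccc(Br)cc2)[O:2]1>>O=[C:5]=[O:2].Brc1ccc([C:9](c2ccccc2)=[CH2:8])cc1`

Each of the two reactions drawn here, read from left to right, is a loss of carbon dioxide from a beta-lactone ([2+2] cycloreversion to an alkene).

Both reactants contain a four-membered lactone ring and a phenyl group. The ring consists of O2, the carbonyl carbon C5, the methylene carbon C8 and the quaternary carbon C9. C5 also bears the carbonyl oxygen outside the ring, and C8 bears two hydrogens. Besides its ring bonds to O2 and C8, C9 bears two aryl groups. In both reactions the ring comes apart at two opposite bonds: C8-C5 breaks and C9-O2 breaks. No new bond forms between separate atoms. C8-C9 rises to a double bond, and O2-C5 rises to a double bond.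

The one change lies in the second aryl group on C9. In the 3-cyanophenyl member, this group is a benzene ring with a cyano group at the meta position relative to the ring carbon bonded to C9. In the 4-bromophenyl member, it is a benzene ring with a bromine atom at the para position relative to that carbon. The changed aryl group is thus attached directly to C9, an atom that loses a bond. The cyano group and the bromine atom stand further off, on the benzene ring. Each reaction gives carbon dioxide, made up of C5, O2 and the carbonyl oxygen. The other product is an alkene with C8 as its methylene end and C9 as the end that carries the phenyl group and the changed aryl group.

The two barriers have the same kind of zero: the reactant at its lowest located minimum; all barriers here come from one level, B3LYP-D3(BJ)/def2-SVP, in the gas phase; each structure is optimised at B3LYP-D3(BJ)/def2-SVP, and the harmonic frequencies are computed on it at the same level; no lower barrier is named where the two lie within 1.0 kcal/mol; a free energy here means 298.15 K and an ideal gas at 1 atm for every molecule. The 3-cyanophenyl member's barrier stands at 28.5 kcal/mol and the 4-bromophenyl member's at 27.2 kcal/mol in electronic energy; between the two lies a gap of 1.3 kcal/mol, the 4-bromophenyl member being the lower. The 3-cyanophenyl member comes to a barrier of 26.6 kcal/mol in free energy, the 4-bromophenyl member to one of 25.3 kcal/mol; between the two lies a gap of 1.3 kcal/mol, the 4-bromophenyl member being the lower. The change from electronic energy to free energy moves the 3-cyanophenyl member's barrier by -1.9 kcal/mol and the 4-bromophenyl member's by -1.9 kcal/mol; the gap, the 4-bromophenyl member's barrier less the 3-cyanophenyl member's, stays at -1.3 kcal/mol: unchanged to the tenth. Over 196 counted pairs, made of 106 reactions of this class, the median size of a barrier's move is 3.1 kcal/mol, that of a gap's move 0.3 kcal/mol; 0.7 kcal/mol or less is the move of eight gaps in ten; 151 of the pairs have a gap that is called in electronic energy: in free energy the order is kept in 142 of these, turned round in none and too close to call in 9; this pair is one of those counted. For a further pair of this class, carry the gap over from electronic energy to free energy unchanged and allow 0.7 kcal/mol, which covers eight cases of ten; a barrier by itself moves by 3.1 kcal/mol in the median, at least twice as far as a gap (0.3 kcal/mol); how true the harmonic treatment is lies outside these numbers. With 0.0 kcal/mol, the move of this pair's gap lies within the allowance of 0.7 kcal/mol; and the order stands: the lower barrier is the 4-bromophenyl member's in electronic energy and in free energy.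

How often such an estimate holds was counted on some computed cases of the class; for further cases it may hold less often.

Outside that comparison, on the same geometries, the more reliable ωB97M-V/def2-TZVP gives electronic barriers of 36.0 kcal/mol for the 3-cyanophenyl member and 34.8 kcal/mol for the 4-bromophenyl member.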